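`CC[C:2]#[N+:5][N-:4]C.N#C/[CH:3]=[CH:8]/C#N`

Two bonds have to be made, C2-C3 and N4-C8, and both can be read off `CC[C:2]#[N+:5][N-:4]C.N#C/[CH:3]=[CH:8]/C#N>>CC[C:2]1=[N:5][N:4](C)[C@H:8](C#N)[C@H:3]1C#N`.

The step drawn here, read from left to right, is a 1,3-dipolar cycloaddition of a nitrile imine to an alkene.

On the left stands the nitrile imine. C2 carries an ethyl group and is triple-bonded to N5; N5 carries the formal plus charge and is joined to N4, which carries the formal minus charge and a methyl group. Its partner is a small alkene with the double bond C3-C8. Each of these two carbons holds one hydrogen and one cyano group, and the two cyano groups are drawn trans across the double bond.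

On the right stands one neutral molecule, a five-membered ring running C2, N5, N4, C8, C3. No atom loses a partner outright: what goes is bond order as drawn. C3-C8 drops to a single bond, and C2-N5, triple on the left, is a double bond in the ring. The formal charges on N5 and N4 are gone. C3 and C8 are now neighbouring ring carbons with a cyano group and a hydrogen each, and the drawing marks both as stereocentres.

Each reaction energy is taken between the separate, relaxed molecules of the two sides; the energies are electronic, in the gas phase; the geometries come from B3LYP-D3(BJ)/def2-SVP and stay the same at both levels.

This step's reaction energy reads -64.1 kcal/mol at M06-2X/def2-TZVP and -68.4 kcal/mol at ωB97M-V/def2-TZVP, a shift of -4.3 kcal/mol.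

For this class (323 counted steps), the shift has a median of -3.4 kcal/mol, eight of ten from -4.1 kcal/mol to -2.9 kcal/mol; among those counted, this step lies under that span.

With a further step of this class in hand, its reaction energy at M06-2X/def2-TZVP less 3.4 kcal/mol stands for the one at ωB97M-V/def2-TZVP, allowing 0.7 kcal/mol (how far that span reaches from its median); that margin is on the change of level alone.

Worked on this step, -64.1 kcal/mol less 3.4 kcal/mol makes -67.5 kcal/mol; the value computed at ωB97M-V/def2-TZVP is -68.4 kcal/mol; the difference, 0.9 kcal/mol, is outside the margin.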